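Question: for the step `CC(C)[C-:10]([N+:1]#[C:6]C)[CH:7]=[C:4](C)[CH3:2]>>CC(C)[C:10](/[N:1]=[CH:6]/C)=[CH:7]/[C:4](C)=[CH2:2]`, what barrier do the levels of this calculation give, and what does a change of level do to it?

Answer: the bond to be made is H2-C6, and the bond to be broken is H2-C2. The step drawn here, read from left to right, is a [1,6] shift of hydrogen from a methyl group, cis to the dipole on the far carbon of the vinyl group, to the nitrile carbon of a C-vinyl nitrile ylide, giving a 2-azatriene.

The structures show what has to happen. In the reactant as drawn, C4 carries two methyl groups, and C2 is the carbon of one of them, with H2 bonded to it. C4 is double-bonded to C7, and C7 is joined to C10. C10 carries the isopropyl group and N1 and bears a formal minus charge, while N1 bears a formal plus charge and has a triple bond to C6, which carries a methyl group. H2 passes from C2 to C6. In the product, C2-C4 rises to a double bond, C4-C7 drops to a single bond, C7-C10 rises to a double bond and N1-C6 drops to a double bond, and the formal charges on N1 and C10 are gone.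

The saddle point and the minima on both sides were optimised at B3LYP-D3(BJ)/def2-SVP, and every other level is a single point on those geometries. Two questions are open. What does a change from the geometry's own level to each of the others do to the barrier? How high is the barrier at each of them?

What follows is electronic energy at B3LYP-D3(BJ)/def2-SVP in the gas phase, with each barrier counted from the reactant at its lowest located minimum, wherever nothing else is named. Take B3LYP/def2-SVP, which shares its basis set with the geometry's own level: in electronic energy in the gas phase, the change from B3LYP-D3(BJ)/def2-SVP to B3LYP/def2-SVP//B3LYP-D3(BJ)/def2-SVP moves the barrier, counted from the reactant at its lowest located minimum, by 0.7 kcal/mol: the two values count as about the same. Next comes PBE0-D3(BJ)/def2-TZVP, with another functional and another basis set: in electronic energy in the gas phase, the change from B3LYP-D3(BJ)/def2-SVP to PBE0-D3(BJ)/def2-TZVP//B3LYP-D3(BJ)/def2-SVP moves the barrier, counted from the reactant at its lowest located minimum, by 0.7 kcal/mol: the two values count as about the same. For the barriers themselves, the barrier in electronic energy above the reactant at its lowest located minimum in the gas phase, always with the saddle point and the minima on both sides as optimised at B3LYP-D3(BJ)/def2-SVP, comes to 11.2 kcal/mol at B3LYP-D3(BJ)/def2-SVP, 11.9 kcal/mol at B3LYP/def2-SVP and 10.5 kcal/mol at PBE0-D3(BJ)/def2-TZVP.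

What energy separates the two ends of the step at each level? The step carries a reaction energy of -21.4 kcal/mol between the reactant and the product, each at its lowest located minimum, in electronic energy at B3LYP-D3(BJ)/def2-SVP in the gas phase. Beside it stands a reaction energy of -20.3 kcal/mol between the reactant and the product, each at its lowest located minimum, in electronic energy at B3LYP/def2-SVP//B3LYP-D3(BJ)/def2-SVP in the gas phase. The third value is a reaction energy of -22.5 kcal/mol between the reactant and the product, each at its lowest located minimum, in electronic energy at PBE0-D3(BJ)/def2-TZVP//B3LYP-D3(BJ)/def2-SVP in the gas phase.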